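`Br[c:3]1[cH:7][cH:2]o[cH:1]1.C1CC1[CH:6]=[O:8]`

Six atoms make up the ring in which everything happens: C1, C3, C7 and C2 of the bromofuran `Brc1ccoc1`, and C6 and O8 of the aldehyde `O=CC1CC1`. Drawn with labels, the step is `Br[c:3]1[cH:7][cH:2]o[cH:1]1.C1CC1[CH:6]=[O:8]>>Br[C:3]1=[CH:7][C@H:2]2O[C@@H:1]1[C@H:6](C1CC1)[O:8]2`. The furan carbons next to the ring oxygen, C1 and C2, are the ends that get attached. C1-C6 forms and C2-O8 forms, so the carbonyl group ends up bridging the furan. Inside the old furan ring, C3-C7 rises to a double bond, while C1-C3 drops to a single bond and C7-C2 drops to a single bond. The carbonyl bond C6-O8 drops to a single bond as well. Bromine stays on C3 and the cyclopropyl group stays on C6. The saddle point located for this step is the exo one.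

How high is the barrier? And which number does a chemist mean who asks that, when one saddle point can be quoted in several kinds of energy?

A convention comes before any value: energies are given in electronic energy at ωB97M-V/def2-TZVP//B3LYP-D3(BJ)/def2-SVP in the gas phase, unless something else is named, and a barrier is counted from the separated molecules. On that footing the calculation finds a barrier in electronic energy above the separated molecules at ωB97M-V/def2-TZVP//B3LYP-D3(BJ)/def2-SVP in the gas phase that comes to 26.5 kcal/mol.

This is the bare climb of the electrons and nuclei at rest. What does the vibrational ground level do to it? Here going from electronic energy to electronic energy with zero-point energy at B3LYP-D3(BJ)/def2-SVP in the gas phase raises the barrier, counted from the separated molecules, by 1.5 kcal/mol. The number then quoted is a barrier in electronic energy with zero-point energy above the separated molecules at ωB97M-V/def2-TZVP//B3LYP-D3(BJ)/def2-SVP in the gas phase that comes to 28.0 kcal/mol.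

Next comes the thermal part. As for that, going from electronic energy to enthalpy at B3LYP-D3(BJ)/def2-SVP in the gas phase moves the barrier, counted from the separated molecules, by 0.7 kcal/mol, which counts as about the same. Quoted this way, the step has a barrier in enthalpy above the separated molecules at ωB97M-V/def2-TZVP//B3LYP-D3(BJ)/def2-SVP in the gas phase that comes to 27.2 kcal/mol.

Then the free energy, the kind that speaks about rates. At this point going from electronic energy to free energy (harmonic, 1 atm) at B3LYP-D3(BJ)/def2-SVP in the gas phase raises the barrier, counted from the separated molecules, by 14.7 kcal/mol. The same saddle point now carries a barrier in free energy (harmonic, 1 atm) above the separated molecules at ωB97M-V/def2-TZVP//B3LYP-D3(BJ)/def2-SVP in the gas phase that comes to 41.2 kcal/mol.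

The standard state is a further choice. With the other reference concentration, the computed value is a barrier in free energy (harmonic, 1 M) above the separated molecules at ωB97M-V/def2-TZVP//B3LYP-D3(BJ)/def2-SVP in the gas phase that comes to 39.4 kcal/mol.

What remains is how the softest vibrations are handled. In the treatment after Grimme, the entropy of each vibration is placed between that of a harmonic oscillator and that of a free rotor, closer to the rotor the softer the vibration is, while zero-point energy and enthalpy stay harmonic. With that treatment, going from electronic energy to free energy (low modes after Grimme, 1 atm) at B3LYP-D3(BJ)/def2-SVP in the gas phase raises the barrier, counted from the separated molecules, by 15.2 kcal/mol. Combined with the solution-type standard state, one obtains a barrier in free energy (low modes after Grimme, 1 M) above the separated molecules at ωB97M-V/def2-TZVP//B3LYP-D3(BJ)/def2-SVP in the gas phase that comes to 39.8 kcal/mol. Kept at the gas standard state, the step shows a barrier in free energy (low modes after Grimme, 1 atm) above the separated molecules at ωB97M-V/def2-TZVP//B3LYP-D3(BJ)/def2-SVP in the gas phase that comes to 41.7 kcal/mol.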